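`Cl[C:3]1=[CH:7]C[CH:5]=[CH:8]1.COC(=O)C[CH:6]=[O:2]`

We start at the board with the ring of six atoms in which the bonds change, C7, C3, C8, C5, O2 and C6, and we write the step out in full: `Cl[C:3]1=[CH:7]C[CH:5]=[CH:8]1.COC(=O)C[CH:6]=[O:2]>>COC(=O)C[C@H:6]1[C@@H:7]2C[C@@H:5]([CH:8]=[C:3]2Cl)[O:2]1`. Let us walk around that ring. The five-membered ring of `Cl[C:3]1=[CH:7]C[CH:5]=[CH:8]1` carries chlorine on C3. Its two double bonds are C7-C3 and C8-C5, and a methylene carbon links C7 to C5. Its partner `COC(=O)C[CH:6]=[O:2]` brings the double bond C6-O2, with an ester group one carbon away from C6. Two bonds form: C7-C6 and C5-O2. C7-C3, C8-C5 and C6-O2 each drop to a single bond, and C3-C8 rises to a double bond. The transition state on this path is endo.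

The step drawn here, read from left to right, is a hetero-Diels-Alder reaction of a diene with a heterodienophile.

So how high is the saddle point of this step, and does "the barrier" name one number or several? Before any value, we fix our terms: here the level is ωB97M-V/def2-TZVP//B3LYP-D3(BJ)/def2-SVP in the gas phase, energies are told in electronic energy and a barrier is measured from the separated molecules, save where something else is named. On those terms, the calculation arrives at a barrier of 15.8 kcal/mol in electronic energy above the separated molecules at ωB97M-V/def2-TZVP//B3LYP-D3(BJ)/def2-SVP in the gas phase.

Now we keep the same saddle point and walk through the kinds of energy, one at a time. Zero-point energy is the vibrational energy that a molecule keeps even in its lowest quantum state. With that term included, we have a barrier of 18.2 kcal/mol in electronic energy with zero-point energy above the separated molecules at ωB97M-V/def2-TZVP//B3LYP-D3(BJ)/def2-SVP in the gas phase. Enthalpy is the next kind, and there the saddle point stands at a barrier of 17.2 kcal/mol in enthalpy above the separated molecules at ωB97M-V/def2-TZVP//B3LYP-D3(BJ)/def2-SVP in the gas phase. Then we write down a barrier of 32.3 kcal/mol in free energy (harmonic, 1 atm) above the separated molecules at ωB97M-V/def2-TZVP//B3LYP-D3(BJ)/def2-SVP in the gas phase. The treatment of the low modes comes next, and it brings us to a barrier of 32.7 kcal/mol in free energy (low modes after Grimme, 1 atm) above the separated molecules at ωB97M-V/def2-TZVP//B3LYP-D3(BJ)/def2-SVP in the gas phase. What happens when we change the standard state? The harmonic treatment then gives a barrier of 30.4 kcal/mol in free energy (harmonic, 1 M) above the separated molecules at ωB97M-V/def2-TZVP//B3LYP-D3(BJ)/def2-SVP in the gas phase. The treatment of the low modes, on that same standard state, gives a barrier of 30.8 kcal/mol in free energy (low modes after Grimme, 1 M) above the separated molecules at ωB97M-V/def2-TZVP//B3LYP-D3(BJ)/def2-SVP in the gas phase.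

Next we leave the geometries alone and change only the method that prices them. On the geometries optimised at B3LYP-D3(BJ)/def2-SVP, the saddle point's and those of the minima on both sides, the barrier in electronic energy above the separated molecules in the gas phase comes to 11.2 kcal/mol at B3LYP-D3(BJ)/def2-SVP, 12.9 kcal/mol at M06-2X/6-31G(d), 18.9 kcal/mol at ωB97X-D/def2-TZVP and 15.8 kcal/mol at ωB97M-V/def2-TZVP. Each of these can also be set against the level of the geometries. In electronic energy in the gas phase, the change from B3LYP-D3(BJ)/def2-SVP to M06-2X/6-31G(d)//B3LYP-D3(BJ)/def2-SVP raises the barrier, counted from the separated molecules, by 1.7 kcal/mol. Likewise, in electronic energy in the gas phase, the change from B3LYP-D3(BJ)/def2-SVP to ωB97X-D/def2-TZVP//B3LYP-D3(BJ)/def2-SVP raises the barrier, counted from the separated molecules, by 7.7 kcal/mol.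

We have one more change to try on this saddle point. At B3LYP-D3(BJ)/def2-SVP, in electronic energy, a conductor-like polarizable continuum model of acetonitrile in place of the gas phase raises the barrier, counted from the separated molecules, by 1.6 kcal/mol. Next, at B3LYP-D3(BJ)/def2-SVP, in electronic energy, the SMD (solvation model based on density) continuum model of acetonitrile in place of the gas phase raises the barrier, counted from the separated molecules, by 2.4 kcal/mol. Then, at B3LYP-D3(BJ)/def2-SVP, in electronic energy, a conductor-like polarizable continuum model of toluene in place of the gas phase moves the barrier, counted from the separated molecules, by 0.9 kcal/mol: the two values count as about the same. Finally, at B3LYP-D3(BJ)/def2-SVP, in electronic energy, the SMD (solvation model based on density) continuum model of toluene in place of the gas phase raises the barrier, counted from the separated molecules, by 1.9 kcal/mol.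

Where does the step lead?

The path shows a reaction energy of -4.2 kcal/mol in electronic energy between the minima at the two ends of the path at B3LYP-D3(BJ)/def2-SVP in the gas phase.

The step ends with a reaction energy of -8.7 kcal/mol in electronic energy between the minima at the two ends of the path at ωB97M-V/def2-TZVP//B3LYP-D3(BJ)/def2-SVP in the gas phase.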